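Let us begin with the ring of atoms in which the bonds change, and put the whole step on the board: `C[Si](C)(C)[CH:3]=[N+:9]=[N-:8].C[C:4]#[C:7]C=O>>C[Si](C)(C)[C@@H:3]1[N:9]=[N:8][C:7](C=O)=[C:4]1C`. At the saddle point the reacting atoms form a ring of five atoms, and we can walk around it: C3, N9, N8, C7, C4, and back to C3. The step drawn here, read from left to right, is a 1,3-dipolar cycloaddition of a diazo compound to an alkyne.

Look at what the drawing asks of those atoms. Two bonds form, C3-C4 and N8-C7. C3-N9 drops to a single bond. C4-C7 is drawn triple on the left and double on the right. The trimethylsilyl group stays on C3, the methyl group stays on C4, and the aldehyde group stays on C7.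

So we have a single saddle point, and now we ask what number belongs to it. How high is the barrier? From which starting point do we count it? What happens to it when we keep the structures and change the method?

We need a convention on the board before we write any energy: unless something else is named, barriers are counted from the separated molecules and given in electronic energy, in the gas phase, at ωB97M-V/def2-TZVP//B3LYP-D3(BJ)/def2-SVP. On that footing the calculation gives a 15.0 kcal/mol barrier above the separated molecules, in electronic energy at ωB97M-V/def2-TZVP//B3LYP-D3(BJ)/def2-SVP in the gas phase.

The two molecules also form a complex, and that minimum at the reactant end of the path is a starting point of its own. Counting from there, we write down a 20.3 kcal/mol barrier above the complex of the two partners, in electronic energy at ωB97M-V/def2-TZVP//B3LYP-D3(BJ)/def2-SVP in the gas phase. How far apart do the two zeros lie at the level that produced the geometries? Counted from the complex of the two partners the barrier in electronic energy at B3LYP-D3(BJ)/def2-SVP in the gas phase is 8.2 kcal/mol higher than counted from the separated molecules. Keep basis-set superposition in mind: with a double-zeta basis, partners that sit close use each other's basis functions, so the complex and the saddle point both come out a few kcal/mol too low relative to the separated molecules.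

Now we hold the structures fixed and turn to the method. Level after level on the same structures (the saddle point and the minima on both sides, from B3LYP-D3(BJ)/def2-SVP), the barrier in electronic energy above the separated molecules in the gas phase reads 9.1 kcal/mol at B3LYP-D3(BJ)/def2-SVP, 17.5 kcal/mol at B3LYP/6-31G(d), 7.5 kcal/mol at B3LYP-D3(BJ)/6-31G(d), 16.0 kcal/mol at M06-2X/def2-TZVP and 15.0 kcal/mol at ωB97M-V/def2-TZVP. What does each shift amount to against the level that made the geometries? We take them in turn. To start, with B3LYP-D3(BJ)/def2-SVP as the reference, B3LYP/6-31G(d)//B3LYP-D3(BJ)/def2-SVP gives a barrier, counted from the separated molecules, that is 8.4 kcal/mol higher, in electronic energy in the gas phase. Next on our list, with B3LYP-D3(BJ)/def2-SVP as the reference, B3LYP-D3(BJ)/6-31G(d)//B3LYP-D3(BJ)/def2-SVP gives a barrier, counted from the separated molecules, that is 1.6 kcal/mol lower, in electronic energy in the gas phase. Third on our list, with B3LYP-D3(BJ)/def2-SVP as the reference, M06-2X/def2-TZVP//B3LYP-D3(BJ)/def2-SVP gives a barrier, counted from the separated molecules, that is 6.9 kcal/mol higher, in electronic energy in the gas phase.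

Where does the step lead? The product is a five-membered ring, with C3 bonded to C4 and N8 bonded to C7. The step has a reaction energy of -46.2 kcal/mol between the minima at the two ends of the path, in electronic energy at B3LYP-D3(BJ)/def2-SVP in the gas phase. It also has a reaction energy of -50.7 kcal/mol between the minima at the two ends of the path, in electronic energy at ωB97M-V/def2-TZVP//B3LYP-D3(BJ)/def2-SVP in the gas phase.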